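`[CoH:5]<-1(<-[C-]#[O+])(<-[P:4](C)(C)C)(<-[C-:1]#[O+])<-[CH:3](=[CH2:6]1)Cc1c(/C=C/C2NCCN=2)cccc1`

The groups next to Co5 come first: the hydrogen H5 sits on the metal, and the alkene C3-C6 is held side-on. The arm on C3 is a benzyl group whose benzene ring carries a vinyl link to an imidazoline ring. The step reads as follows: `[CoH:5]<-1(<-[C-]#[O+])(<-[P:4](C)(C)C)(<-[C-:1]#[O+])<-[CH:3](=[CH2:6]1)Cc1c(/C=C/C2NCCN=2)cccc1>>[Co:5](<-[C-]#[O+])(<-[P:4](C)(C)C)([CH2:6][CH2:3]Cc1c(/C=C/C2NCCN=2)cccc1)<-[C-:1]#[O+]`. At the start Co5 carries trimethylphosphine and two carbon monoxide ligands. The step is a hydride shift from cobalt to the inner carbon of a bound alkene. C3-H5 forms, and Co5-H5 and Co5-C3 pass into an agostic contact. OrbMol v2 (a neural network potential) supplied the geometries and energies; OrbMol v2 aims to copy ωB97M-V/def2-TZVPD, and a small network taught at this level on similar steps corrected both geometries and energies. In the end drawing C6 is bonded to Co5 as an alkyl carbon, and C3 carries the former H5 together with the benzyl arm. This is a single step of the cycle, from a complex taken as formed. The complex was treated as a singlet at all three points.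

The forecaster was given the drawing, the kind of step, the method and a note on the starting form, but no number. The forecaster read the start as a crowded, electron-saturated cobalt hydride, in which the carbonyls drew away density donated by the strongly donating phosphine and left the hydride only modestly hydridic. It judged that the alkene probably lay out of line with the Co5-H5 bond and had to turn about its axis to bring C3 toward H5, a cost it folded into the barrier along with some lost back-donation. It reasoned that the phosphine beside H5 added mild steric resistance and made the saddle somewhat later than in the all-carbonyl analogue. It still judged hydrogen migration to a bound alkene on cobalt intrinsically easy, with the spherical orbital of the hydride moving at little directional penalty, and it expected a modest barrier. For the product it expected a primary alkyl with an open site, probably eased by a weak agostic contact, and it reasoned that the favourable exchange of bonds was largely offset by the lost coordination site, leaving the step slightly downhill. It expected the amidine-bearing styryl arm to remain a spectator. At the saddle the forecaster expected H5 to bridge the two centres, with Co5-H5 stretched only modestly and C3-H5 still long.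

What does the shift cost in energy? Gas-phase electronic energy is meant, counted from the starting form. The computation yields a 10.6 kcal/mol barrier. The barrier is that of one initial conformer. The guess for the barrier, 11.0 kcal/mol, proved 0.4 kcal/mol too high. Counted from the start, the final form is 2.0 kcal/mol higher, and the final form faces a barrier that comes to 8.6 kcal/mol for the way back. The forecast of -3.0 kcal/mol for end minus start was 5.0 kcal/mol too low. Zero-point energy is left out of the electronic energies, and a hydrogen moves in this step.

How far has H5 travelled at the top of the climb? At the transition state C3-H5 is 1.63 Å, in the product form 1.17 Å. The guess for C3-H5 at the saddle point, 1.70 Å, lay 0.07 Å too long. Co5-H5 stands at 1.50 Å at the saddle, against 1.47 Å in the reactant form and 1.75 Å in the product form. The guess for Co5-H5 at the transition state, 1.51 Å, lay 0.01 Å too long.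

What happens to the carbons of the alkene on the way? In the reactant form Co5-C3 is 2.07 Å, at the transition state 2.11 Å, in the product form 2.23 Å. At the saddle point Co5-C6 is 2.04 Å, in the product form 1.96 Å. C3-C6 is 1.40 Å in the reactant form, 1.41 Å in the transition state and 1.50 Å in the product form. At the start the alkene lies across the line from Co5 to H5, and at the transition state it is still partly turned.

What holds the other ligands on Co5 during the shift? In the reactant form Co5-C1 is 1.80 Å, at the saddle point 1.76 Å, in the product form 1.75 Å. Co5-P4 is 2.16 Å in the reactant form, 2.21 Å in the transition structure and 2.21 Å in the product form. At the start P4 stands beside H5 on Co5, and at the end it still stands beside H5.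

What stays on the metal in the product form? At the end H5 and C3 are held by Co5 in an agostic contact that is not drawn. Forms with the ligands rearranged were not computed. No other reactive group of the molecule was tested. The calculation did not choose which carbon ends on cobalt; the drawing set it.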